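Bonds to make and break, read off `C1C[N+:2]([O-:3])=[CH:8]C1.C[C:4]#[C:5]c1cccnc1>>C[C:4]1=[C:5](c2cccnc2)[C@H:8]2CCC[N:2]2[O:3]1`: C8-C5 and O3-C4 form, and the drawing has no bond breaking outright. On the left, `[O-:3][N+:2]1=[CH:8]CCC1` is a five-membered ring that holds N2, with C8 double-bonded to N2 and O3 bonded to N2; N2 carries the formal plus charge and O3 the formal minus. The partner `C[C:4]#[C:5]c1cccnc1` has the C5-C4 triple bond, with a methyl group on C4 and a pyridine ring on C5. So C8 ends up bonded to the carbon bearing the pyridine ring, and O3 to the carbon bearing the methyl group. C8-N2 drops to a single bond. C5-C4 is drawn triple on the left and double on the right. In `C[C:4]1=[C:5](c2cccnc2)[C@H:8]2CCC[N:2]2[O:3]1`, the atoms O3, C4, C5, C8 and N2 make up a new five-membered ring, which shares the C8-N2 bond with the old ring. C8 keeps its one hydrogen.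

As drawn, from left to right, this step is a 1,3-dipolar cycloaddition of a nitrone to an alkyne.

The saddle point and the minima on both sides were optimised at B3LYP-D3(BJ)/def2-SVP in the gas phase. The two other levels in these notes are single points on those geometries, with nothing reoptimised. What do I want from this step? How high is the barrier at the level of the geometry? What do the two single-point levels give for this saddle point? How far apart do the numbers land?

Energies are given in electronic energy at B3LYP-D3(BJ)/def2-SVP in the gas phase and a barrier is counted from the separated molecules, unless something else is named.

Start with the level of the geometry: the calculation gives a barrier of 6.8 kcal/mol at B3LYP-D3(BJ)/def2-SVP in the gas phase, in electronic energy, above the separated molecules. The first single point brings a barrier of 15.7 kcal/mol at B3LYP/6-31G(d)//B3LYP-D3(BJ)/def2-SVP in the gas phase, in electronic energy, above the separated molecules. The second single point brings a barrier of 12.1 kcal/mol at ωB97X-D/6-311+G(d,p)//B3LYP-D3(BJ)/def2-SVP in the gas phase, in electronic energy, above the separated molecules.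

Now the reaction energies, with the three levels in the same order. For the level of the geometry I note a reaction energy of -49.1 kcal/mol at B3LYP-D3(BJ)/def2-SVP in the gas phase, in electronic energy, between the separate, relaxed molecules of the two sides. The first single point has a reaction energy of -40.9 kcal/mol at B3LYP/6-31G(d)//B3LYP-D3(BJ)/def2-SVP in the gas phase, in electronic energy, between the separate, relaxed molecules of the two sides. The second single point has a reaction energy of -48.5 kcal/mol at ωB97X-D/6-311+G(d,p)//B3LYP-D3(BJ)/def2-SVP in the gas phase, in electronic energy, between the separate, relaxed molecules of the two sides.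

Last come the shifts of the barrier, each taken against the level of the geometry, again in the same order. For the first single point, in electronic energy in the gas phase, the change from B3LYP-D3(BJ)/def2-SVP to B3LYP/6-31G(d)//B3LYP-D3(BJ)/def2-SVP raises the barrier, counted from the separated molecules, by 8.9 kcal/mol. For the second, in electronic energy in the gas phase, the change from B3LYP-D3(BJ)/def2-SVP to ωB97X-D/6-311+G(d,p)//B3LYP-D3(BJ)/def2-SVP raises the barrier, counted from the separated molecules, by 5.3 kcal/mol.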